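As drawn, the step runs `COC(OC)[CH:2]=[O+:1][BH3-:7]>>COC(OC)[CH2:2][O:1][BH2:7]`. On the left, C2 bears a hydrogen of its own and a neighbouring carbon that carries two methoxy groups and a hydrogen. C2 is double-bonded to O1, which is drawn with a formal positive charge and is bound to B7. B7 carries three hydrogens, H7 among them, and a formal negative charge, so the two charges sit on adjacent atoms and the molecule as a whole is neutral. On the right, both formal charges are gone: O1 is joined by single bonds to C2 and B7, B7 holds two hydrogens, and C2 holds two hydrogens, the former H7 being one of them. The methoxy groups and the carbon that bears them stand the same on both sides of the arrow.

The step drawn here, read from left to right, is a hydride shift from boron to carbon in the Lewis adduct of a borane and a carbonyl compound.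

Read from the drawing, one bond forms, H7-C2, and one breaks, B7-H7, while C2-O1 drops to a single bond. The atoms C2, O1 and B7 stay linked in the same sequence on both sides. What the drawing leaves open is the energy of this shift and the geometry along its path.

Throughout, energies are given in electronic energy at B3LYP-D3(BJ)/def2-SVP in the gas phase, unless something else is named, and a barrier is counted from the minimum at the reactant end of the path. For the bonds, bond orders are Wiberg bond orders in the IAO basis and charges are IAO charges.

The atom to follow along the path is H7, drawn on B7 at one end and on C2 at the other, and the two bonds to read are H7-C2 and B7-H7. In the calculation, at 1% of the stretch of the path in which the bonds change the electronic energy at B3LYP-D3(BJ)/def2-SVP in the gas phase is 15.4 kcal/mol above the minimum at the reactant end of the path, with H7-C2 at 2.10 Å (bond order 0.06), B7-H7 at 1.24 Å (0.88).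

Where does the transition state lie on this path? The transition state comes at 5% of the stretch of the path in which the bonds change. Judged by how far the bond changes have come at the transition state, 7% on average (under 40% early, over 60% late), the transition state is early; the per cent of the stretch says where it lies on the way, which is another measure.

How high does the transition state stand? Its height is a 15.5 kcal/mol barrier in electronic energy above the minimum at the reactant end of the path at B3LYP-D3(BJ)/def2-SVP in the gas phase. Beside that value stands a 14.1 kcal/mol barrier in electronic energy above the minimum at the reactant end of the path at ωB97M-V/def2-TZVP//B3LYP-D3(BJ)/def2-SVP in the gas phase. Along the path the bonds change in one stage.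

What do H7-C2 and B7-H7 look like further along the stretch? At 51% of the stretch of the path in which the bonds change the electronic energy at B3LYP-D3(BJ)/def2-SVP in the gas phase is 2.9 kcal/mol below the minimum at the reactant end of the path, with H7-C2 at 1.24 Å (bond order 0.61), B7-H7 at 1.47 Å (0.29). At 51% of that stretch the path is not yet at its end: the energy there lies 40.0 kcal/mol above the minimum at the product end of the path. The computed step has a reaction energy of -42.9 kcal/mol in electronic energy between the minima at the two ends of the path at B3LYP-D3(BJ)/def2-SVP in the gas phase.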